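`CC(C)(C)[S@:9](=[O:2])[S:3][CH2:8]c1ccco1`

What does swapping the 2-furyl group on C8 for a 3,5-difluorophenyl group do to this elimination?

Good question; let us begin with the drawings. The 2-furyl member is `CC(C)(C)[S@:9](=[O:2])[S:3][CH2:8]c1ccco1>>CC(C)(C)[S:9][OH:2].c1coc([CH:8]=[S:3])c1`, and the other member starts from `CC(C)(C)[S@:9](=[O:2])[S:3][CH2:8]c1cc(F)cc(F)c1`. Read the left side of either one slowly. C8 carries H8, S3 and the ring group. S3 is bonded to S9, and S9 carries O2 and a tert-butyl group. The changed group sits directly on C8, an atom that loses its bond to H8. Nothing else differs between the two members.

Now follow the atoms across the arrow. H8-O2 forms, H8-C8 breaks and S3-S9 breaks. C8-S3 rises to a double bond, and S9-O2 drops to a single bond. Walk around H8, O2, S9, S3 and C8 and you have the ring of five atoms that the reacting atoms form at the transition state.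

Before any numbers, ask what one would expect from the structures alone. The forecaster reasoned that C8 would lose H8 as a proton to O2 and that negative charge would gather on C8 and S3. The forecaster argued that a group stabilising that charge should lower the barrier. Two fluorines on the ring should pull electron density away from C8, and that ring should share some of the charge. The forecaster judged that the 2-furyl ring would help the product and do little to acidify H8. The forecaster expected the 3,5-difluorophenyl member to have the lower barrier, and it guessed a size for the gap.

Unless something else is named, an energy here is an electronic energy at ωB97M-V/def2-TZVP on geometries from B3LYP-D3(BJ)/def2-SVP in the gas phase and a barrier is counted from the reactant at its lowest located minimum. On the direction of the effect, the blind forecast that the 3,5-difluorophenyl member would have the lower barrier holds: the barrier in electronic energy above the reactant at its lowest located minimum at ωB97M-V/def2-TZVP//B3LYP-D3(BJ)/def2-SVP in the gas phase for the 3,5-difluorophenyl member, 23.9 kcal/mol, is lower than that for the 2-furyl member, 25.5 kcal/mol. The blind forecast of 1.5 kcal/mol for the gap by which the 3,5-difluorophenyl member would lie below the other, both barriers taken in electronic energy above the reactant at its lowest located minimum at ωB97M-V/def2-TZVP//B3LYP-D3(BJ)/def2-SVP in the gas phase, came out 0.1 kcal/mol too small, which counts as a hit.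

Carry one figure into the transition states: the barrier in electronic energy above the reactant at its lowest located minimum at ωB97M-V/def2-TZVP//B3LYP-D3(BJ)/def2-SVP in the gas phase of the 2-furyl member lies 1.6 kcal/mol above that of the 3,5-difluorophenyl member.

Now look at each member's transition state. The changed group stands on C8. The bonds to ask about next are the two that share H8: H8-C8 and H8-O2. Bond orders are Wiberg bond orders in the IAO basis, at B3LYP-D3(BJ)/def2-SVP. At the transition state of the 2-furyl member, H8-C8 and H8-O2 are about equally far along, and at the transition state of the 3,5-difluorophenyl member, H8-C8 and H8-O2 are about equally far along.

Then comes S3-S9, the bond between the two sulfur atoms, along with the measures of how evenly the bonds change. The two members are about the same in the H8-O2 distance, the H8-C8 distance, the S3-S9 distance, the mean share of their change in bond order that the three forming and breaking bonds have made and the synchronicity, all at the transition state. The transition state is central in both members.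

Now go to the right side of the arrow, where each member ends as two separate molecules. The reaction energy in electronic energy between the separate, relaxed molecules of the two sides at ωB97M-V/def2-TZVP//B3LYP-D3(BJ)/def2-SVP in the gas phase for the 3,5-difluorophenyl member, 19.6 kcal/mol, is higher than that for the 2-furyl member, 17.3 kcal/mol. Finally, the barrier in electronic energy above the reactant at its lowest located minimum at B3LYP-D3(BJ)/def2-SVP in the gas phase for the 3,5-difluorophenyl member, 14.5 kcal/mol, and that for the 2-furyl member, 14.8 kcal/mol, are about the same.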